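`C[SiH:2](C)[C:3](c1ccncc1)=[O:7]>>C[SiH:2](C)[O:7][C:3]c1ccncc1`

`COc1ccc([C:3](=[O:7])[SiH:2](C)C)cc1>>COc1ccc([C:3][O:7][SiH:2](C)C)cc1`

The pair shown is made of two reactions of a single class: from left to right as drawn, a 1,2-shift of silicon from carbon to oxygen in an acylsilane each time.

Single change between the two structures: the group on C3, a 4-pyridyl ring in the 4-pyridyl member and a 4-methoxyphenyl ring in the 4-methoxyphenyl member. Note to self, left-hand side of each reaction: C3 has three partners, the ring, O7 through a double bond, and Si2, and Si2 also carries two methyl groups and a hydrogen. Right-hand side of each reaction: the chain runs ring, C3, O7, Si2. C3 is left with two bonds, one to the ring and one to O7, so as drawn it is a carbene carbon. Changes, the same in both members: Si2-O7 forms, Si2-C3 breaks, and C3-O7 drops to a single bond. Now the group. On both sides of both reactions, a ring carbon is bonded directly to C3, so the ring stands on an atom whose bonds change. The part that differs stands further off, straight across the ring from that carbon: a ring nitrogen in the 4-pyridyl member, a ring carbon bearing a methoxy group in the 4-methoxyphenyl member.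

What is compared throughout is the electronic reaction energy in the gas phase; the four numbers rest on the structures optimised at B3LYP-D3(BJ)/def2-SVP; lower means more negative or less positive, and a lower member is named only where the two differ by more than 1.0 kcal/mol; one definition serves both members: right-hand side less left-hand side, taken between the reactant and the product, each at its lowest located minimum.

At B3LYP/def2-SVP the 4-pyridyl member shows a reaction energy of 28.9 kcal/mol, the 4-methoxyphenyl member one of 28.0 kcal/mol: too close to call, the difference being 0.9 kcal/mol.

At B3LYP-D3(BJ)/def2-SVP, 31.2 kcal/mol is computed as the reaction energy of the 4-pyridyl member, 30.0 kcal/mol as that of the 4-methoxyphenyl member: a difference of 1.2 kcal/mol, and the 4-methoxyphenyl member lies lower.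

The 4-methoxyphenyl member's reaction energy less the 4-pyridyl member's equals the energy of an exchange on paper, in which the 4-methoxyphenyl member's reaction runs forwards and the 4-pyridyl member's backwards.

The step from B3LYP/def2-SVP to B3LYP-D3(BJ)/def2-SVP changes the reaction energy of the 4-pyridyl member by +2.3 kcal/mol and that of the 4-methoxyphenyl member by +2.0 kcal/mol; the difference was -0.9 kcal/mol and becomes -1.2 kcal/mol: a change of 0.3 kcal/mol.

In this class, where 98 pairs of 80 reactions are counted, 0.3 kcal/mol is the median size of a difference's change, 2.1 kcal/mol that of a reaction energy's shift; in eight pairs out of ten the change is 0.5 kcal/mol or less; 48 pairs can be ranked at B3LYP/def2-SVP, and at B3LYP-D3(BJ)/def2-SVP the ranking is unchanged in 45, reversed in none and lost, as too close, in 3; this pair was itself counted.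

For one more pair from the class, take the difference at B3LYP-D3(BJ)/def2-SVP to be its value at B3LYP/def2-SVP: within 0.5 kcal/mol of that value eight times out of ten; the ranking is kept in 45 of 48 ranked pairs; the 0.3 kcal/mol of a difference compares with 2.1 kcal/mol for a reaction energy on its own: at least double; agreement between the two settings is counted; the accuracy of either level is a separate matter.

In this pair the difference changes by 0.3 kcal/mol, within the rule's 0.5 kcal/mol; the call is too close at B3LYP/def2-SVP; at B3LYP-D3(BJ)/def2-SVP the lower reaction energy belongs to the 4-methoxyphenyl member.

How often such an estimate holds was counted on some computed cases of the class; for further cases it may hold less often.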